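Exam question: work through the elementary step `N(=N\c1ccc(C#N)c(C#N)c1)/c1cc(-c2ccccc2)c[c:8]c1OC[CH:3]=[CH2:5]>>c1cc(C#N)c(C#N)cc1/N=N/c1c2OC[C@@H:3]([CH2:5])[c:8]2cc(c1)-c1ccccc1` from its structures. How close are C8 and C3 at the saddle, and how high is the barrier there?

The drawing shows a closure of a five-membered ring by an aryl radical at an allyl group.

Start with the drawn structures. In the reactant, C8 is a ring carbon that carries the open valence, and it lies next to the ring carbon that bears the ether oxygen. That oxygen carries a methylene group, and this methylene group carries C3, which is doubly bonded to the terminal carbon C5. The other substituents of the ring are a phenyl group and an azo bridge to a second ring with two cyano groups; neither stands on a reacting atom. One bond forms, C3-C8, and none breaks as drawn. C5-C3 drops to a single bond, and in the product C5 is a methylene end with the open valence.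

How long is the forming bond at the transition state, and how long is the former double bond there? The optimised structure shows a C3-C8 separation of 2.33 Å at the transition state, beside a C5-C3 distance of 1.34 Å at the transition state. For comparison, the computation gives C5-C3 of length 1.32 Å at the path's reactant end, then C5-C3 at 1.48 Å at the path's end, with C3-C8 of length 1.52 Å at the product end.

What remains is the energy. Both geometries and energies rest on a neural network potential, OrbMol v2. For this step, barriers start from the starting minimum, as gas-phase free energy (low modes after Grimme, 1 atm and 298 K). What is the barrier? The step has a barrier of 2.4 kcal/mol. And where does the step stop? Its balance is a reaction energy of -33.8 kcal/mol between the minima at either end. The path started from a single starting conformer. The potential mimics ωB97M-V/def2-TZVPD.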